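A: On the left of `C[C@:8]1(c2cccnc2)[CH:9]=[CH:1][C:2]1=O>>C/[C:8](c1cccnc1)=[CH:9]\[CH:1]=[C:2]=O`, C8 carries a methyl group and a pyridine ring and is joined, within a four-membered ring, to the carbonyl carbon C2 and to C9. C9 is double-bonded to C1, and C1 is joined to C2.

B: And on the right?

A: C8 still carries its methyl group and its pyridine ring, but the four-membered ring is open. C2 stands at the end of a chain, double-bonded to C1 and to oxygen.

B: Which bonds change, then?

A: C2-C8 breaks. C1-C9 drops to a single bond. C9-C8 rises to a double bond, and C2-C1 rises to a double bond. The step drawn here, read from left to right, is an electrocyclic ring opening of a cyclobutenone to a vinylketene.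

B: Where do the structures come from?

A: The saddle point and the minima on both sides were optimised at B3LYP-D3(BJ)/def2-SVP, and every other level is a single point on those structures. Unless something else is named, an energy here is an electronic energy at B3LYP-D3(BJ)/def2-SVP in the gas phase and a barrier is counted from the minimum at the reactant end of the path.

B: So what is open? How high is the barrier at the level of the optimisation? What do the other levels give? Does the open chain end up below the four-membered ring, and at every level? And how far does each other level stand from the level of the optimisation?

A: Take the barrier at the level of the optimisation. Opening the ring costs, in the calculation, a 22.7 kcal/mol barrier in electronic energy above the minimum at the reactant end of the path at B3LYP-D3(BJ)/def2-SVP in the gas phase.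

B: And the other three levels?

A: The first of them gives a 26.0 kcal/mol barrier in electronic energy above the minimum at the reactant end of the path at M06-2X/def2-TZVP//B3LYP-D3(BJ)/def2-SVP in the gas phase. Next comes a 27.8 kcal/mol barrier in electronic energy above the minimum at the reactant end of the path at ωB97M-V/def2-TZVP//B3LYP-D3(BJ)/def2-SVP in the gas phase. The third gives a 29.5 kcal/mol barrier in electronic energy above the minimum at the reactant end of the path at ωB97X-D/def2-SVP//B3LYP-D3(BJ)/def2-SVP in the gas phase.

B: Now the two ends of the path. What separates the ring from the open chain?

A: The level of the optimisation gives a reaction energy that comes to -7.8 kcal/mol in electronic energy between the minima at the two ends of the path at B3LYP-D3(BJ)/def2-SVP in the gas phase. The first single point gives a reaction energy that comes to -7.1 kcal/mol in electronic energy between the minima at the two ends of the path at M06-2X/def2-TZVP//B3LYP-D3(BJ)/def2-SVP in the gas phase. Then comes a reaction energy that comes to -3.6 kcal/mol in electronic energy between the minima at the two ends of the path at ωB97M-V/def2-TZVP//B3LYP-D3(BJ)/def2-SVP in the gas phase, and the third single point gives a reaction energy that comes to -2.2 kcal/mol in electronic energy between the minima at the two ends of the path at ωB97X-D/def2-SVP//B3LYP-D3(BJ)/def2-SVP in the gas phase.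

B: Back to the barriers. How far does each single point stand from the level of the optimisation, in the same order?

A: For the first, set against B3LYP-D3(BJ)/def2-SVP, M06-2X/def2-TZVP//B3LYP-D3(BJ)/def2-SVP raises the barrier, counted from the minimum at the reactant end of the path, by 3.3 kcal/mol; both barriers are in electronic energy in the gas phase. For the second, set against B3LYP-D3(BJ)/def2-SVP, ωB97M-V/def2-TZVP//B3LYP-D3(BJ)/def2-SVP raises the barrier, counted from the minimum at the reactant end of the path, by 5.1 kcal/mol; both barriers are in electronic energy in the gas phase. And for the third, set against B3LYP-D3(BJ)/def2-SVP, ωB97X-D/def2-SVP//B3LYP-D3(BJ)/def2-SVP raises the barrier, counted from the minimum at the reactant end of the path, by 6.8 kcal/mol; both barriers are in electronic energy in the gas phase.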